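The step is drawn as `C[OH:9].[H]/N=[CH:5]/[CH2:7]O>>O[CH3:7].[H]/N=[CH:5]/[O:9]C`, and the groups at its reacting atoms can be read off directly: O9 is the oxygen of methanol, bearing a methyl group and the hydroxyl hydrogen H9, while the second molecule is a two-carbon chain in which C5 is an imine carbon, double-bonded to a nitrogen that carries its own hydrogen, and C7 is a methylene carbon bearing a hydroxyl group. What changes in this step is this: a carbon-hydrogen bond forms, a carbon-oxygen bond forms, a carbon-carbon bond breaks and a hydrogen-oxygen bond breaks; the class of this step holds steps that start from two molecules, taken from a public data set and computed anew, that share one pattern of such changes with it. Membership goes by the changing bonds and by which of them share an atom, not by what else the molecules bear; the largest member has 10 non-hydrogen atoms. In the second molecule C7-C5 breaks, the single bond that joins the two carbons of the chain. In methanol O9-H9 breaks, and H9 passes to C7, where C7-H9 forms. O9 takes the place of C7 on the imine carbon as C5-O9 forms. At the saddle point the reacting atoms O9, H9, C7 and C5 form a ring of four atoms. In the products C7 bears the former H9 and belongs to a new molecule of methanol, and C5 bears a methoxy group through O9. Methanol stands on both sides of the arrow, yet the oxygen of the one formed is not O9 and its carbon is C7. Both barriers are electronic energies in the gas phase, counted from the separated molecules, on geometries from B3LYP-D3(BJ)/def2-SVP. 84.6 kcal/mol at M06-2X/def2-TZVP, 84.7 kcal/mol at ωB97M-V/def2-TZVP: this step's barrier moves by +0.1 kcal/mol between the two. Its class, 69 steps computed alike, has a median of -0.3 kcal/mol for that change, with eight of ten from -1.3 kcal/mol to +0.2 kcal/mol: this step lies inside that span. A small median move, -0.3 kcal/mol: the allowance is what to mind; the barrier at ωB97M-V/def2-TZVP of a next step computed alike is estimated by its barrier at M06-2X/def2-TZVP with the class's median added, give or take 1.0 kcal/mol: eight of ten or more of the counted steps lay inside. Taken as it is, this step's barrier at M06-2X/def2-TZVP misses the one at ωB97M-V/def2-TZVP by 0.1 kcal/mol; once the median is added the distance is 0.4 kcal/mol (the sum: 84.3 kcal/mol): within the allowance; here the barrier at M06-2X/def2-TZVP taken as it is lies nearer than the sum. This step is itself among the 69 steps counted.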